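The bonds at issue in `CO[C:2]1=[C:4](COC(C)=O)[C@H:8]2CC[C@@H:3]1[C:9]2=[O:7]>>CO[C:2]1=[CH:3]CC[CH:8]=[C:4]1COC(C)=O.[C-:9]#[O+:7]` are C8-C9 and C3-C9, and both break. The step drawn here, read from left to right, is a cheletropic loss of carbon monoxide from a cyclic ketone to a diene.

The reactant `CO[C:2]1=[C:4](COC(C)=O)[C@H:8]2CC[C@@H:3]1[C:9]2=[O:7]` is a bicyclic ketone. Its carbonyl carbon C9 is double-bonded to O7 and forms a one-atom bridge between C3 and C8. Two further bridges join C3 and C8: one runs through the alkene carbons C2 and C4, the other through two unlabelled methylene carbons. These two bridges and their end atoms C3 and C8 make up a six-membered ring, across which C9 stands. C3 and C8 each bear one hydrogen, and both are drawn as stereocentres. C3 is bonded to C2, and C8 to C4. C2 carries a methoxy group. C4 carries an acetoxymethyl group, a methylene carbon bound to the oxygen of an acetate.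

The organic product is `CO[C:2]1=[CH:3]CC[CH:8]=[C:4]1COC(C)=O`, a six-membered ring with no bridge. In it, C2-C3 rises to a double bond, C8-C4 rises to a double bond, and C4-C2 drops to a single bond. The second product, `[C-:9]#[O+:7]`, consists of C9 and O7 alone. C9-O7 is drawn there as a triple bond, with a formal negative charge on C9 and a formal positive charge on O7.

Every structure stays as optimised in the gas phase; a solvent model changes the energy alone; barriers are told in electronic energy, at B3LYP-D3(BJ)/def2-SVP; every barrier is taken from the reactant at its lowest located minimum. This step's barrier stands at 31.5 kcal/mol in the gas phase and at 34.1 kcal/mol in a conductor-like polarizable continuum model of acetonitrile: a change of +2.6 kcal/mol. Taking the 453 counted steps of the class together, the barrier shifts by a median of +1.9 kcal/mol, in eight of ten steps by +1.0 kcal/mol to +2.4 kcal/mol; this step is one of the counted; it lies above that span. When a further step of the class is taken up, the barrier in the conductor-like model of acetonitrile is estimated as the one in the gas phase plus 1.9 kcal/mol, plus or minus 0.9 kcal/mol (so far does the span reach from its median); what the margin covers is the shift's spread among the counted steps, not a model's error. This step's barrier by the rule is 31.5 kcal/mol plus 1.9 kcal/mol, which is 33.4 kcal/mol, while the conductor-like model of acetonitrile gives 34.1 kcal/mol; the gap, 0.7 kcal/mol, lies inside the margin; had nothing been added, 2.6 kcal/mol would lie between the two; a step past the span's end nearer the median may still be inside the margin, which goes by the longer side.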